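What has to be made and what has to be broken in `C[SiH:7](C)[CH2:6][C:9](c1ccc(OC(F)(F)F)cc1)=[O:5]>>C[SiH:7](C)[O:5][C:9](c1ccc(OC(F)(F)F)cc1)=[CH2:6]`?

Si7-O5 forms and Si7-C6 breaks. As drawn, from left to right, this step is a 1,3-shift of a silyl group from carbon to oxygen.

Take the left-hand molecule atom by atom. It is an aryl ketone: C9 is the carbonyl carbon, double-bonded to O5, and its two other partners are C6 and a carbon of the benzene ring. C6 is a methylene carbon, with two hydrogens, and its fourth bond goes to Si7. Si7 carries two methyl groups and one hydrogen, a dimethylsilyl group on the carbon next to the carbonyl. O5 on this side has C9 as its one partner. The ring position opposite C9 bears a trifluoromethoxy group, whose oxygen links the ring to a carbon with three fluorines.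

The right-hand molecule is a silyl enol ether. O5 stands between C9 and Si7, with a single bond to each. C9-O5 drops to a single bond. C6-C9 rises to a double bond. C6 is now a methylene end, its partners being two hydrogens and C9. C9 is an alkene carbon, bonded to C6, to O5 and to the aryl ring. Si7 has O5 as its fourth partner, beside its two methyl groups and its hydrogen.

The energies are electronic, in the gas phase; one set of geometries, optimised at B3LYP-D3(BJ)/def2-SVP, serves both levels; a reaction energy is the difference between the reactant and the product, each at its lowest located minimum.

For this step the calculation gives a reaction energy of -7.6 kcal/mol at B3LYP/def2-SVP and of -6.4 kcal/mol at B3LYP-D3(BJ)/def2-SVP: a shift of +1.2 kcal/mol.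

In this class, with 203 steps counted, the shift has its median at +1.4 kcal/mol; +0.2 kcal/mol to +2.8 kcal/mol holds eight of ten; this step, one of those counted, lies inside that span.

With a further step of this class in hand, its reaction energy at B3LYP/def2-SVP plus 1.4 kcal/mol stands for the one at B3LYP-D3(BJ)/def2-SVP, give or take 1.4 kcal/mol, that span's farthest reach from its median; it is the shift's spread that the margin measures: how near either level comes to the true value is another matter.

Worked on this step, -7.6 kcal/mol plus 1.4 kcal/mol makes -6.2 kcal/mol; at B3LYP-D3(BJ)/def2-SVP the calculation gives -6.4 kcal/mol, 0.2 kcal/mol away, inside the margin.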